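`C=C/[CH:8]=[N+:5](/C)[O-:1].FC(F)[C:6]#[CH:7]>>C=C[C@H:8]1[N:5](C)[O:1][CH:7]=[C:6]1C(F)F`

`C=C/[CH:8]=[N+:5](/C)[O-:1].N#CC[C:6]#[CH:7]>>C=C[C@H:8]1[N:5](C)[O:1][CH:7]=[C:6]1CC#N`

As drawn, from left to right, either reaction is a 1,3-dipolar cycloaddition of a nitrone to an alkyne.

The difluoromethyl member and the cyanomethyl member start from one and the same nitrone. Its C8-N5 double bond carries a vinyl group on C8 and a methyl group on N5; N5 also bears O1, with a formal positive charge on N5 and a formal negative charge on O1. The partner in each member is a terminal alkyne, with a hydrogen on C7 and the substituent on C6. In both reactions two bonds form, C8-C6 and O1-C7. C8-N5 drops to a single bond, the C6-C7 triple bond becomes a double bond, and no bond breaks as drawn. The one group that is changed stands on C6: in the difluoromethyl member, a carbon bearing two fluorine atoms and a hydrogen; in the cyanomethyl member, a methylene carbon bearing a cyano group. C6 is one end of the new C8-C6 bond, so the group sits on an atom that gains a bond. Each product is a neutral five-membered ring of O1, N5, C8, C6 and C7, with a double bond between C6 and C7. The methyl group stays on N5, and the vinyl group and a hydrogen stay on C8, now a stereocentre.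

A gap is called only where it is larger than 1.0 kcal/mol; the numbers compared are electronic energies at B3LYP-D3(BJ)/def2-SVP; the energies in both media rest on the geometries optimised in the gas phase; both members' barriers are counted from the separated molecules. In the gas phase, the difluoromethyl member has a barrier of 5.7 kcal/mol and the cyanomethyl member one of 7.7 kcal/mol; the gap is 2.0 kcal/mol, and the lower barrier is the difluoromethyl member's. The difluoromethyl member comes to a barrier of 7.9 kcal/mol in a conductor-like polarizable continuum model of toluene, the cyanomethyl member to one of 10.6 kcal/mol, a gap of 2.7 kcal/mol with the difluoromethyl member as the lower. The change from the gas phase to the conductor-like model of toluene moves the difluoromethyl member's barrier by +2.2 kcal/mol and the cyanomethyl member's by +2.9 kcal/mol: the gap (the cyanomethyl member's barrier less the difluoromethyl member's) goes from +2.0 kcal/mol to +2.7 kcal/mol and so moves by 0.7 kcal/mol. Across 266 counted pairs of 274 reactions in this class, the median size of a barrier's move is 2.2 kcal/mol, that of a gap's move 0.2 kcal/mol; 0.4 kcal/mol or less holds for eight of ten gaps; among the 183 pairs with a called gap in the gas phase the order is the same in the conductor-like model of toluene for 173, the other way round for none and too close to call for 10; the count holds this pair too. Turning to a further pair of the class, carry the gap over from the gas phase to the conductor-like model of toluene unchanged and allow 0.4 kcal/mol, which covers eight cases of ten; the barriers themselves move at least twice as far: 2.2 kcal/mol in the median against 0.2 kcal/mol; how true the continuum model is lies outside these numbers. With 0.7 kcal/mol, the move of this pair's gap lies beyond the 0.4 kcal/mol that eight of ten keep; and the order stands: the lower barrier is the difluoromethyl member's in the gas phase and in the conductor-like model of toluene.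

How often such an estimate holds was counted on some computed cases of the class; for further cases it may hold less often.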